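How high is the barrier for the two molecules in this reaction?

Start with what sits on the reacting atoms in the reaction as drawn: `Cl[C:1]#[N+:8][O-:9].CC(=O)O[CH:4]=[C:6](C)C>>CC(=O)O[C@H:4]1[C:1](Cl)=[N:8][O:9][C:6]1(C)C`.

The step drawn here, read from left to right, is a 1,3-dipolar cycloaddition of a nitrile oxide to an alkene.

The nitrile oxide, `Cl[C:1]#[N+:8][O-:9]`, is a chain of four atoms. A chlorine sits on C1, C1 is joined to N8 by a triple bond, and N8 is joined to O9 by a single bond. N8 carries the formal positive charge and O9 the formal negative charge. Chlorine is the one substituent on this molecule, and it stands directly on a reacting carbon.

The alkene, `CC(=O)O[CH:4]=[C:6](C)C`, has its double bond between C4 and C6. C4 bears one hydrogen and the oxygen of an acetate ester group, so an oxygen stands directly on this reacting carbon and the carbonyl group lies one atom further out. C6 bears two methyl groups and no hydrogen.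

Two bonds form between the molecules. C1-C4 forms, joining the carbon that bears chlorine to the carbon that bears the ester oxygen. O9-C6 forms, joining the terminal oxygen of the nitrile oxide to the carbon with the two methyl groups. C1-N8 drops to a double bond. C4-C6 drops to a single bond. Every atom of both molecules stays in the product, and the formal charges on N8 and O9 are absent from it as drawn.

The product, `CC(=O)O[C@H:4]1[C:1](Cl)=[N:8][O:9][C:6]1(C)C`, holds a new five-membered ring of C1, N8, O9, C6 and C4. In it C1 bears the chlorine, C4 bears its hydrogen and the ester oxygen, and C6 bears its two methyl groups. C4 is now a stereocentre, drawn with one configuration.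

Both barriers count from the separated molecules, at B3LYP-D3(BJ)/def2-SVP, with geometries and harmonic frequencies of that level, as ideal gases at 298.15 K and 1 atm each; in this class two molecules meet at the saddle point.

The Gibbs free energy of activation is the electronic barrier plus the changes in zero-point energy and thermal enthalpy, plus the entropy term, which is minus the temperature times the change in entropy.

In electronic energy 5.2 kcal/mol, in free energy 19.2 kcal/mol: this reaction's correction comes to +14.0 kcal/mol.

By itself the entropy term is +14.3 kcal/mol: two molecules that moved freely are one unit at the saddle point, and that motion is now vibration.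

1,460 reactions counted for the class: a median correction of +13.2 kcal/mol, four in five between +11.6 kcal/mol and +14.5 kcal/mol; here it lies inside that range.

Among these reactions a correction of +13.2 kcal/mol brought the electronic barrier to the one in free energy, within a margin of 1.6 kcal/mol, in at least four cases in five.

Here: 5.2 kcal/mol plus 13.2 kcal/mol makes 18.4 kcal/mol, against 19.2 kcal/mol computed: 0.8 kcal/mol apart, inside the margin.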